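When the methyl radical meets the substrate, how far apart do the two carbons of the new bond stand at the transition state, and what is the barrier?

The reaction is `COC(=O)c1[nH]c2cc(OC)[cH:4][cH:2]c2c1Cc1ccccc1.[CH3:8]>>COC(=O)c1[nH]c2c(c1Cc1ccccc1)[CH:2][C@H:4]([CH3:8])C(OC)=C2`. The drawing shows an attack of a small carbon radical at a carbon of a six-membered aromatic ring.

The substrate has a five-membered ring holding the nitrogen, fused to a six-membered ring. The five-membered ring bears the methyl ester group and the benzyl group, and the six-membered ring bears the methoxy group. C4 carries a hydrogen and stands next to the carbon with the methoxy group. C2 also carries a hydrogen and stands next to a ring-fusion carbon.

One bond forms: C4-C8, between that ring carbon and the carbon of the radical. C4-C2, drawn as part of the aromatic ring, falls to a single bond. In the product, C4 carries both the methyl group and its hydrogen, and C2 carries the unpaired electron.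

In the substrate, the calculation finds a C4-C2 separation of 1.37 Å at the path's start. At the transition state, how far apart are C4 and C8, and how long is C4-C2? The computed structure shows C4-C8 measuring 2.19 Å at the transition state, with C4-C2 measuring 1.40 Å in the transition state. For comparison, the same two bonds show C4-C8 of length 1.54 Å in the path's last minimum and C4-C2 measuring 1.50 Å at the path's product end.

How large is the barrier, and where does the step finish? For the energies, the zero is the separated molecules, in gas-phase free energy (low modes after Grimme, 298 K, 1 atm). Coordinates and energies come from OrbMol v2, which is a neural network potential. The calculation puts a 19.2 kcal/mol barrier on this step. The step closes with a reaction energy that comes to -4.5 kcal/mol between the isolated, relaxed molecules of both sides. The path was followed from one starting conformer. The potential approximates ωB97M-V with def2-TZVPD. The energy of the separated reactants was raised by four tenths of a kcal/mol, to agree with DFT on steps of this kind.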